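The forecaster thought first of the alkyne in this reaction: `C1(=O)C(C)(N(C(=O)N1c1cc(c(cc1)C#N)C(F)(F)F)CCCC[C:3]#[CH:6])C.C1CCCC([N:8]=[N+:1]=[N-:9])C1>>C1(C(C)(N(CCCC[c:3]2[n:9][n:1][n:8]([cH:6]2)C2CCCCC2)C(N1c1cc(c(cc1)C#N)C(F)(F)F)=O)C)=O`.

The drawing shows a cycloaddition of an azide to a terminal alkyne that gives the 1,4-triazole.

The forecaster had the drawings, the changing bonds, the method and what was asked, and no number.

On the left, C3 and C6 are the two carbons of the triple bond, and C6 carries the terminal hydrogen. A chain of four methylene groups joins C3 to a nitrogen of the hydantoin ring. The other nitrogen of that ring carries the aryl ring with its cyano and trifluoromethyl groups. In the azide, N8 carries the cyclohexyl ring, N1 is the central nitrogen and N9 the end nitrogen. On the right, C6-N8 and C3-N9 are new bonds, and C3, C6, N8, N1 and N9 make up the triazole ring.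

The forecaster reasoned that the alkyne is unactivated. It argued that the hydantoin, the cyano group and the trifluoromethyl group lie too far along the tether to polarise the triple bond. It reasoned that C3 carries only a simple alkyl chain and that the azide carries a secondary alkyl group. The forecaster expected the cost of bending azide and alkyne out of linearity to dominate the barrier. It expected little compensating orbital help. It also expected the azide to lie against the polar hydantoin or aryl ring in the reactant, and it reasoned that giving up part of that weak attraction should add to the barrier.

The forecaster reasoned that a strongly exothermic step should have an early transition state with both forming bonds long. It reasoned that C6 carries only hydrogen and that N8 holds the larger electron density in the azide's highest filled orbital, so N8 should approach C6 more closely. It expected the chain on C3 to hinder the approach of N9, so that C3-N9 should be the longer forming bond.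

Now the calculation.

The origin of both geometries and energies is OrbMol v2, a neural network potential. The potential aims to copy ωB97M-V with def2-TZVPD. Energies and geometries both carry a correction from a small network trained on related steps at the potential's target DFT level.

Throughout, barriers count from the complex of both partners, in gas-phase electronic energy.

This step carries a -68.2 kcal/mol reaction energy between the path's two minima.

To form the triazole, the reactants must pay a 26.3 kcal/mol barrier. The start is one located arrangement of the partners, in one conformer, which need not be the lowest.

The blind guess of 24.0 kcal/mol for the barrier turned out 2.3 kcal/mol too low.

GFN2-xTB gave both the charges and the Wiberg bond orders.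

At the transition state the two forming bonds show a bond order of 0.24 for C6-N8 in the transition state and a bond order of 0.27 for C3-N9.

The bonds inherited from the two reactants stand beside them with a bond order of 2.58 for C6-C3 and a bond order of 2.05 for N1-N9.

The triazole in the product has C6-N8 measuring 1.35 Å at the product end and C3-N9 measuring 1.36 Å at the product end.

Back at the transition state, the optimised structure shows a C6-N8 separation of 2.15 Å at the saddle.

The forecast of 2.05 Å for C6-N8 lay 0.10 Å too short.

The other forming bond shows a C3-N9 separation of 2.13 Å in the transition structure.

The guess of 2.22 Å for C3-N9 was 0.09 Å too long.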